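Read the drawing with me: `N#C[C:11]1=[C:6](C#N)[C@@H:10]2[CH2:5][CH2:8][C@H:9]1[CH:2]=[C:1]2c1ccccc1Cl>>N#C[c:11]1[c:6](C#N)[cH:10][c:1](-c2ccccc2Cl)[cH:2][cH:9]1.[CH2:5]=[CH2:8]`. The step drawn here, read from left to right, is a retro-Diels-Alder loss of an alkene from a bicyclooctadiene to an arene.

What sits next to the bonds that break? C10 and C9 are the two bridgeheads of the reactant, each carrying one hydrogen. A two-carbon bridge of two methylene ends links them, with C5 on C10 and C8 on C9. C10 is also bonded to C6 and C1, and C9 to C11 and C2. C6 and C11 are joined by a double bond, and each of them carries a cyano group. C2 and C1 are joined by the other double bond: C2 carries one hydrogen, and C1 carries an ortho-chlorophenyl group.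

And what stands on the right-hand side? Two molecules. One is ethene, `[CH2:5]=[CH2:8]`, built from C5 and C8. The other is `N#C[c:11]1[cH:9][cH:2][c:1](-c2ccccc2Cl)[cH:10][c:6]1C#N`, whose benzene ring has six atoms, in the order C11, C6, C10, C1, C2, C9. Its two cyano groups stand on the neighbouring atoms C11 and C6, and the chlorophenyl group stands on C1, opposite C11.

Which bonds are gone? C10-C5 and C9-C8 break, and with them the bridge leaves the ring. Which are new? No bond joins two atoms that were apart in the reactant. C5-C8 rises to a double bond. C10-C6, C10-C1, C11-C9 and C9-C2 gain double-bond character, and C6-C11 and C2-C1, drawn double in the reactant, are now bonds of the benzene ring.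

Both levels are run on one set of geometries, from B3LYP-D3(BJ)/def2-SVP; electronic energies in the gas phase are used throughout; a reaction energy is the difference between the separate, relaxed molecules of the two sides.

This step's reaction energy is 6.1 kcal/mol at B3LYP-D3(BJ)/def2-SVP and 8.4 kcal/mol at ωB97M-V/def2-TZVP: the reaction energy shifts by +2.3 kcal/mol.

For this class (149 counted steps), the same change of level shifts the reaction energy by +3.6 kcal/mol in the median, by +2.4 kcal/mol to +5.3 kcal/mol in eight of ten; this step, one of those counted, lies under that span.

For a further step of this class, the estimate of the reaction energy at ωB97M-V/def2-TZVP is the value at B3LYP-D3(BJ)/def2-SVP plus 3.6 kcal/mol, usually to within 1.7 kcal/mol, as far as that span reaches from the median; what the margin covers is the shift's spread among the counted steps, not the error of either level.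

This step by the rule: 6.1 kcal/mol plus 3.6 kcal/mol comes to 9.7 kcal/mol; at ωB97M-V/def2-TZVP the calculation gives 8.4 kcal/mol; 1.3 kcal/mol apart, inside the margin; a step beyond the span's end nearer the median can still lie inside the margin, which is the span's longer side.

How often such an estimate holds was counted on some computed cases of the class; for further cases it may hold less often.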